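The forecaster saw the structures, the bonds that change, the level, the medium and the question; it saw no number of the calculation. The step before it was this: `Cc1cc(-c2ccoc2)c[c:2]([N:6]=[N+:8]=[N-:5])[n:9]1>>Cc1cc(-c2ccoc2)c[c:2]2[n:6][n:8][n:5][n:9]12`.

On the left stands a six-membered ring with the ring nitrogen N9 bonded to C2. C2 carries an azide chain, with N6 bound to the ring carbon, N8 in the middle and N5 at the end. N8 bears a formal positive charge and N5 a formal negative one. The other carbon beside N9 carries a methyl group, and a furan ring is attached at the ring position across from N9. On the right, one new bond, N9-N5, has closed a five-membered ring of C2, N6, N8, N5 and N9, which shares C2 and N9 with the six-membered ring.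

The step drawn here, read from left to right, is an azide-tetrazole ring closure.

How high should the barrier be? The forecaster argued that the azide would have to bend at N8 so that N5 could reach N9. That bending should cost some energy. The forecaster thought that N9 was well positioned for the attack. It assumed that the ring being formed would favour closure. It reasoned that the methyl group and the furyl group would make N9 a little more willing to attack. The forecaster concluded with a single value for the barrier.

How long should the forming bond be at the saddle point, and where should that point stand on the path? The forecaster reasoned that N9-N5 would still be long there compared with the final ring bond. It concluded that the structure would stand roughly midway along the path, and it called that position central.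

The calculation locates a saddle point with a single imaginary frequency of 262i cm-1.

Now the height of the climb. What follows is electronic energy at ωB97M-V/def2-TZVP on geometries from B3LYP-D3(BJ)/def2-SVP in the gas phase, with each barrier counted from the minimum at the reactant end of the path, wherever nothing else is named. Level after level on the same structures (the saddle point and the minima on both sides, from B3LYP-D3(BJ)/def2-SVP), the barrier in electronic energy above the minimum at the reactant end of the path in the gas phase reads 19.5 kcal/mol at B3LYP-D3(BJ)/def2-SVP, 22.9 kcal/mol at M06-2X/def2-TZVP, 20.2 kcal/mol at ωB97X-D/6-311+G(d,p), 21.0 kcal/mol at ωB97X-D/def2-SVP and 19.4 kcal/mol at ωB97M-V/def2-TZVP. The blind forecast of 17.0 kcal/mol for the barrier in electronic energy above the minimum at the reactant end of the path at ωB97M-V/def2-TZVP//B3LYP-D3(BJ)/def2-SVP in the gas phase turned out 2.4 kcal/mol too low.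

The closed ring lies at the far end of the path, with a reaction energy of -5.8 kcal/mol at ωB97M-V/def2-TZVP//B3LYP-D3(BJ)/def2-SVP in the gas phase, in electronic energy, between the minima at the two ends of the path.

Next come the surroundings. The barrier, counted from the minimum at the reactant end of the path, falls by 1.4 kcal/mol on the way from the gas phase into a conductor-like polarizable continuum model of acetonitrile, at B3LYP-D3(BJ)/def2-SVP, in electronic energy, and the barrier, counted from the minimum at the reactant end of the path, falls by 2.2 kcal/mol on the way from the gas phase into the SMD (solvation model based on density) continuum model of acetonitrile, at B3LYP-D3(BJ)/def2-SVP, in electronic energy. In the remaining pair of models, the barrier, counted from the minimum at the reactant end of the path, moves by 0.7 kcal/mol on the way from the gas phase into a conductor-like polarizable continuum model of toluene, at B3LYP-D3(BJ)/def2-SVP, in electronic energy: the two values count as about the same, and the barrier, counted from the minimum at the reactant end of the path, falls by 1.4 kcal/mol on the way from the gas phase into the SMD (solvation model based on density) continuum model of toluene, at B3LYP-D3(BJ)/def2-SVP, in electronic energy.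

How long is the forming bond at the saddle point? The optimised structure has N9-N5 measuring 2.01 Å at the transition state. The forecast of 2.00 Å for N9-N5 turned out 0.01 Å too short, which counts as a hit. The closed ring then shows N9-N5 measuring 1.36 Å at the product end of the path.

What happens to the electrons on the way there? The bond orders are of Wiberg's kind, in the IAO basis and the charges are IAO charges, at B3LYP-D3(BJ)/def2-SVP. The ring atom of the new bond has a charge of -0.34 e on N9 at the reactant end of the path and a charge of -0.21 e on N9 at the transition state. The chain end has a charge of -0.14 e on N5 at the reactant end of the path and a charge of -0.08 e on N5 at the transition state.

Where on the path does the saddle point stand? Along the path the bonds change in one stage. The saddle point shows a bond order of 0.43 for N9-N5 at the transition state, with a bond order of 1.16 for C2-N6 and a bond order of 2.10 for N8-N5. N9-N5 has covered 35% of the way to its product bond order. The blind forecast that the transition state would be central does not hold: the transition state is early.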